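The exam question asks us to follow the step `CC(C)/[CH:7]=[S+:3]/[O-:8].COC[CH:9]=[CH2:5]>>COC[C@@H:9]1[C@H:7](C(C)C)[S:3][O:8][CH2:5]1` along its path, from the reactant end to the product end, and to say how high its barrier stands.

The ring in which the bonds change has five atoms: C7, S3 and O8 of the sulfine `CC(C)/[CH:7]=[S+:3]/[O-:8]`, and C9 and C5 of the alkene `COC[CH:9]=[CH2:5]`. In the sulfine, S3 is the middle atom of the dipole; it carries the formal positive charge, O8 carries the formal negative charge, and C7 bears one hydrogen and the isopropyl group. In the alkene, C9 bears the methoxymethyl group and C5 is a methylene end. Two bonds form, C7-C9 and O8-C5, and they close the ring of the product `COC[C@@H:9]1[C@H:7](C(C)C)[S:3][O:8][CH2:5]1`, which runs C9, C7, S3, O8, C5 and back to C9. C7-S3 and C9-C5 each drop to a single bond, and the formal charges on S3 and O8 are gone in the product. The isopropyl group stays on C7 and the methoxymethyl group stays on C9, so these two groups end up on neighbouring ring atoms. The transition state is endo, with the methoxymethyl group as the reference group.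

The step drawn here, read from left to right, is a 1,3-dipolar cycloaddition of a sulfine (a thiocarbonyl oxide) to an alkene. This sulfine has two forms, and this step starts from the one with the larger group on carbon across from the oxygen; its barrier and reaction energy count from that form alone.

In what follows, energies are given in electronic energy at B3LYP-D3(BJ)/def2-SVP in the gas phase and a barrier is counted from the complex of the two partners, unless something else is named. In this answer, the bond orders are of Wiberg's kind, in the IAO basis.

The pairs of atoms to watch along the path are C7 with C9 and O8 with C5: 26% into the stretch of the path in which the bonds change, the electronic energy at B3LYP-D3(BJ)/def2-SVP in the gas phase stands at 14.5 kcal/mol above the complex of the two partners; C7-C9 is 2.52 Å long (bond order 0.13), O8-C5 is 2.39 Å long (0.13).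

Where does the transition state lie? 49% of the stretch of the path in which the bonds change lies before the transition state.

How high does the path climb there? In the calculation, the climb to that saddle point comes to a barrier of 18.9 kcal/mol at B3LYP-D3(BJ)/def2-SVP in the gas phase, in electronic energy, above the complex of the two partners. Beside it stands a barrier of 26.7 kcal/mol at ωB97M-V/def2-TZVP//B3LYP-D3(BJ)/def2-SVP in the gas phase, in electronic energy, above the complex of the two partners.

How far have the two forming bonds come at that saddle point? At the transition state the two forming bonds stand, on average, at 36% of their change in bond order; under 40% counts as early and over 60% as late, so it is early; the per cent of the stretch measures something else, the place on the way.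

Do C7-C9 and O8-C5 change together or one after the other? Along the path C7-C9 and O8-C5 change together, and the path has a single stage. Bond by bond, C7-C9 reaches half of its change at 56% of the stretch of the path in which the bonds change, and O8-C5 reaches half of its change at 59% of that stretch.

Now C7 with C9 and O8 with C5 once more: 75% into the stretch of the path in which the bonds change, the electronic energy at B3LYP-D3(BJ)/def2-SVP in the gas phase stands at 6.4 kcal/mol above the complex of the two partners; C7-C9 is 1.96 Å long (bond order 0.76), O8-C5 is 1.84 Å long (0.71).

From the point at 75% of that stretch the energy has 39.6 kcal/mol yet to fall to the minimum at the product end of the path. The calculation gives the step a -33.2 kcal/mol reaction energy at B3LYP-D3(BJ)/def2-SVP in the gas phase, in electronic energy, between the minima at the two ends of the path. Oxidised sulfur needs a larger basis than def2-SVP. This step's reaction energy is better taken from ωB97M-V/def2-TZVP, which on the same geometries gives -28.3 kcal/mol.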